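Which atoms of this alpha-diazoimine change when it closes to a ring, and what number goes with the step?

Look at the groups on the reacting atoms in the drawing: `C[Si](C)(C)[C:8](/[CH:5]=[N:3]/C)=[N+:9]=[N-:1]>>C[Si](C)(C)[c:8]1[cH:5][n:3](C)[n:1][n:9]1`. As drawn, from left to right, this step is a ring closure of an alpha-diazoimine to a 1,2,3-triazole.

C8 carries the trimethylsilyl group and is bonded to C5 and to N9. N9 is the middle nitrogen of the diazo unit and bears the formal positive charge; the terminal N1 bears the formal negative charge. C5 carries one hydrogen and is double-bonded to N3, and N3 carries a methyl group. The reactant is an open chain, with N1 and N3 unbonded to each other.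

The product `C[n:3]1[cH:5][c:8]([Si](C)(C)C)[n:9][n:1]1` is a five-membered ring of three nitrogens and two carbons, and it has no formal charges. The new bond on the product side is N3-N1, which joins the imine nitrogen to the terminal diazo nitrogen and closes the ring. No bond of the reactant is gone. With the ring written in alternating bonds, C5-C8 rises to a double bond, and N3-C5 and C8-N9 each drop to a single bond.

A reaction energy is the difference between the reactant and the product, each at its lowest located minimum; all energies are electronic energies in the gas phase; one set of geometries, optimised at B3LYP-D3(BJ)/def2-SVP, serves both levels. At B3LYP-D3(BJ)/def2-SVP this step's reaction energy is -14.6 kcal/mol; at B3LYP-D3(BJ)/def2-TZVP it is -13.2 kcal/mol: the reaction energy shifts by +1.4 kcal/mol. In this class, with 92 steps counted, the shift has its median at +2.3 kcal/mol; +1.9 kcal/mol to +2.8 kcal/mol holds eight of ten; this step is among those counted and lies under that span. As to a further step of the class, the class's rule gives its reaction energy at B3LYP-D3(BJ)/def2-TZVP as the one at B3LYP-D3(BJ)/def2-SVP plus 2.3 kcal/mol; the margin is 0.5 kcal/mol (how far the span above reaches from its median); it is the shift's spread that the margin measures: how near either level comes to the true value is another matter. This step by the rule: -14.6 kcal/mol plus 2.3 kcal/mol comes to -12.3 kcal/mol; at B3LYP-D3(BJ)/def2-TZVP the calculation gives -13.2 kcal/mol; 0.9 kcal/mol apart, outside the margin.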